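`COC(=O)c1ccc([C:2]2=[C:7](Cl)[CH2:5][O:6][C:1](=O)[CH2:8]2)cc1`

As drawn, the six-membered ring holds C2, C7, C5, O6, C1 and C8. C2 carries a benzene ring with a methyl ester group in the para position, and C7 carries chlorine, so the ring double bond between C2 and C7 has one substituent at each end. C5 is a methylene group between C7 and the ring oxygen O6. C8 is a second methylene group, between C2 and the carbonyl carbon C1, which also bears the ring oxygen. The reaction as drawn is `COC(=O)c1ccc([C:2]2=[C:7](Cl)[CH2:5][O:6][C:1](=O)[CH2:8]2)cc1>>COC(=O)c1ccc([C:2]([C:7](Cl)=[CH2:5])=[CH2:8])cc1.O=[C:1]=[O:6]`. As drawn, from left to right, this step is a retro-hetero-Diels-Alder loss of carbon dioxide from a 3,6-dihydro-2-pyranone to a diene. Going from left to right, C8-C1 and C5-O6 break. C2-C7 drops to a single bond, C8-C2 and C7-C5 rise to double bonds, and O6-C1 rises to a double bond, which gives carbon dioxide and a chlorinated diene that still carries the aryl group on C2.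

From these structures the forecaster reasoned that two sigma bonds would have to break at once. It expected only partial compensation from the new pi bonds and the very strong second carbonyl bond. The aryl group on C2 was thought to stabilise the diene by conjugation. The forecaster reasoned that this extra conjugation should lower the cost somewhat. It reasoned that an electronic energy would leave out the entropic gain of the release, and it expected the loss of carbon dioxide to be slightly uphill.

The height of the saddle point comes next. The level is ωB97M-V/def2-TZVP//B3LYP-D3(BJ)/def2-SVP in the gas phase and the energies are given in electronic energy, unless something else is named; a barrier is counted from the reactant at its lowest located minimum. The calculation gives a barrier in electronic energy above the reactant at its lowest located minimum at ωB97M-V/def2-TZVP//B3LYP-D3(BJ)/def2-SVP in the gas phase that comes to 45.8 kcal/mol. The blind forecast of 38.0 kcal/mol for the barrier in electronic energy above the reactant at its lowest located minimum at ωB97M-V/def2-TZVP//B3LYP-D3(BJ)/def2-SVP in the gas phase was 7.8 kcal/mol too low.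

The remaining kinds of energy take the same saddle point in turn. With zero-point energy included, the step has a barrier in electronic energy with zero-point energy above the reactant at its lowest located minimum at ωB97M-V/def2-TZVP//B3LYP-D3(BJ)/def2-SVP in the gas phase that comes to 43.3 kcal/mol. Enthalpy gives a barrier in enthalpy above the reactant at its lowest located minimum at ωB97M-V/def2-TZVP//B3LYP-D3(BJ)/def2-SVP in the gas phase that comes to 43.3 kcal/mol. The free energy brings a barrier in free energy (harmonic, 1 atm) above the reactant at its lowest located minimum at ωB97M-V/def2-TZVP//B3LYP-D3(BJ)/def2-SVP in the gas phase that comes to 43.7 kcal/mol. A different treatment of the low modes leaves a barrier in free energy (low modes after Grimme, 1 atm) above the reactant at its lowest located minimum at ωB97M-V/def2-TZVP//B3LYP-D3(BJ)/def2-SVP in the gas phase that comes to 43.5 kcal/mol. The standard state of a free energy for dissolved species is the reference concentration at which each species is counted. With that reference, the harmonic treatment shows a barrier in free energy (harmonic, 1 M) above the reactant at its lowest located minimum at ωB97M-V/def2-TZVP//B3LYP-D3(BJ)/def2-SVP in the gas phase that comes to 43.7 kcal/mol. The same reference applied to the low-mode treatment shows a barrier in free energy (low modes after Grimme, 1 M) above the reactant at its lowest located minimum at ωB97M-V/def2-TZVP//B3LYP-D3(BJ)/def2-SVP in the gas phase that comes to 43.5 kcal/mol.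

The path ends on a reaction energy in electronic energy between the minima at the two ends of the path at ωB97M-V/def2-TZVP//B3LYP-D3(BJ)/def2-SVP in the gas phase that comes to -1.8 kcal/mol. The same two ends show a reaction energy in electronic energy between the minima at the two ends of the path at B3LYP-D3(BJ)/def2-SVP in the gas phase that comes to -2.0 kcal/mol. The separated molecules show a reaction energy in electronic energy between the separate, relaxed molecules of the two sides at ωB97M-V/def2-TZVP//B3LYP-D3(BJ)/def2-SVP in the gas phase that comes to 1.3 kcal/mol. The blind forecast of 4.0 kcal/mol for the reaction energy in electronic energy between the separate, relaxed molecules of the two sides at ωB97M-V/def2-TZVP//B3LYP-D3(BJ)/def2-SVP in the gas phase was 2.7 kcal/mol too high.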